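`Br[C:2]([CH:1]=[CH2:5])=[CH2:4].c1cc(C[CH:9]=[O:3])co1`

The ring to watch has six atoms, C4, C2, C1 and C5 from the bromo compound and C9 and O3 from the aldehyde, and the reaction as drawn is `Br[C:2]([CH:1]=[CH2:5])=[CH2:4].c1cc(C[CH:9]=[O:3])co1>>Br[C:2]1=[CH:1][CH2:5][O:3][C@@H:9](Cc2ccoc2)[CH2:4]1`. As drawn, from left to right, this step is a hetero-Diels-Alder reaction of a diene with a heterodienophile.

On the left, C1 and C5 are joined by a double bond, and so are C2 and C4. The single bond C2-C1 links the two pairs, and C2 carries the bromine. In the other molecule, C9 and O3 make up the aldehyde group, and a methylene group ties C9 to a five-membered ring with an oxygen in it. Two bonds form: C4-C9 and C5-O3. C2-C1 rises to a double bond. C4-C2 drops to a single bond, C1-C5 drops to a single bond, and C9-O3 drops to a single bond. The product is a six-membered ring holding one oxygen, O3, with the bromine still on C2 and the side chain on C9. The saddle point between these two ends has the endo shape.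

How high is that saddle point? How far does the answer move when the same structures go to another method? And where does the step end up in energy? One saddle point can carry several barrier numbers, all of them correct.

Unless the sentence names something else, read every energy as electronic energy at ωB97M-V/def2-TZVP on geometries from B3LYP-D3(BJ)/def2-SVP in the gas phase and every barrier as measured from the separated molecules. For this ring closure, the calculation gives a 23.5 kcal/mol barrier in electronic energy above the separated molecules at ωB97M-V/def2-TZVP//B3LYP-D3(BJ)/def2-SVP in the gas phase.

Now for the same saddle point under other methods: the barrier in electronic energy above the separated molecules in the gas phase, always with the saddle point and the minima on both sides as optimised at B3LYP-D3(BJ)/def2-SVP, comes to 17.3 kcal/mol at B3LYP-D3(BJ)/def2-SVP, 16.6 kcal/mol at B3LYP-D3(BJ)/6-31G(d), 21.4 kcal/mol at B3LYP-D3(BJ)/def2-TZVP, 15.5 kcal/mol at PBE0-D3(BJ)/def2-SVP and 23.5 kcal/mol at ωB97M-V/def2-TZVP. Three of these methods can also be held against the one that produced the geometries. With B3LYP-D3(BJ)/def2-SVP as the reference, B3LYP-D3(BJ)/6-31G(d)//B3LYP-D3(BJ)/def2-SVP moves the barrier, counted from the separated molecules, by no more than 0.7 kcal/mol, in electronic energy in the gas phase: the two values count as about the same. Next, with B3LYP-D3(BJ)/def2-SVP as the reference, B3LYP-D3(BJ)/def2-TZVP//B3LYP-D3(BJ)/def2-SVP gives a barrier, counted from the separated molecules, that is 4.1 kcal/mol higher, in electronic energy in the gas phase. Then, with B3LYP-D3(BJ)/def2-SVP as the reference, PBE0-D3(BJ)/def2-SVP//B3LYP-D3(BJ)/def2-SVP gives a barrier, counted from the separated molecules, that is 1.8 kcal/mol lower, in electronic energy in the gas phase.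

That leaves the far end of the path, the finished ring. The ring closure shows a reaction energy of -23.6 kcal/mol in electronic energy between the minima at the two ends of the path at B3LYP-D3(BJ)/def2-SVP in the gas phase. It also shows a reaction energy of -25.3 kcal/mol in electronic energy between the minima at the two ends of the path at ωB97M-V/def2-TZVP//B3LYP-D3(BJ)/def2-SVP in the gas phase.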